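`O=c1o[cH:1][c:3](C(F)(F)F)[cH:8][cH:9]1.O=[N+]([O-])c1ccc([C:7]#[CH:2])cc1>>O=C1O[C@H:1]2[C:3](C(F)(F)F)=[CH:8][C@@H:9]1[C:7](c1ccc([N+](=O)[O-])cc1)=[CH:2]2`

`O=c1o[cH:1][c:3](C(F)(F)F)[cH:8][cH:9]1.[CH:7]#[CH:2]>>O=C1O[C@@H:1]2[C:3](C(F)(F)F)=[CH:8][C@H:9]1[CH:7]=[CH:2]2`

Each of the two reactions drawn here, read from left to right, is a Diels-Alder reaction of a 2-pyrone with an alkyne.

The 4-nitrophenyl member and the hydrogen member start from one and the same diene, a six-membered lactone ring that holds the ring oxygen, the carbonyl carbon and the carbons C1, C3, C8 and C9. C1 stands next to the ring oxygen, C9 stands next to the carbonyl carbon, and C3 carries a trifluoromethyl group. The partner in each member is a terminal alkyne with the triple bond C7-C2, and C2 carries a hydrogen in both. Two bonds form, C9-C7 and C1-C2, and no bond breaks as drawn. C3-C1 and C9-C8 each drop to a single bond, C8-C3 rises to a double bond, and the triple bond C7-C2 becomes a double bond. The one group that differs stands on C7. In the 4-nitrophenyl member, C7 carries a 4-nitrophenyl group, with the nitro group para to the alkyne on the benzene ring. In the hydrogen member, C7 carries a hydrogen, and the partner is ethyne. The changed group therefore sits directly on a reacting atom, one that gains a bond. Each product is a bridged bicycle with C1 and C9 as bridgeheads. Three two-atom bridges link them: the ring oxygen with the carbonyl carbon, C3 with C8, and C2 with C7. Each of the three rings in the bicycle has six members.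

A barrier means, for both members, the height above the separated molecules; the kind of energy and the medium stay the same throughout: electronic energy, in the gas phase; one set of geometries, from B3LYP-D3(BJ)/def2-SVP, serves both levels; gaps of 1.0 kcal/mol or less are left uncalled.

At B3LYP-D3(BJ)/def2-SVP one finds a barrier of 15.9 kcal/mol for the 4-nitrophenyl member and of 18.4 kcal/mol for the hydrogen member; the gap is 2.5 kcal/mol, and the lower barrier is the 4-nitrophenyl member's.

The 4-nitrophenyl member's barrier stands at 22.8 kcal/mol and the hydrogen member's at 22.6 kcal/mol at ωB97M-V/def2-TZVP; at 0.2 kcal/mol apart the two are too close to call.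

The 4-nitrophenyl member's barrier moves by +6.9 kcal/mol from B3LYP-D3(BJ)/def2-SVP to ωB97M-V/def2-TZVP, the hydrogen member's by +4.2 kcal/mol; the gap, the hydrogen member's barrier less the 4-nitrophenyl member's, goes from +2.5 kcal/mol to -0.2 kcal/mol: a move of 2.7 kcal/mol.

Across 533 counted pairs of 315 reactions in this class, a single barrier moves by a median of 4.6 kcal/mol, the gap of a pair by a median of 0.6 kcal/mol, signs left aside; eight of ten gaps keep within 1.4 kcal/mol; where the gap is called at B3LYP-D3(BJ)/def2-SVP, in 344 pairs, the order holds at ωB97M-V/def2-TZVP in 251, turns in 14 and is too close to call in 79; this pair is one of those counted.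

As for a further pair of this class, the gap at B3LYP-D3(BJ)/def2-SVP stands for the gap at ωB97M-V/def2-TZVP, give or take 1.4 kcal/mol in eight cases of ten; a single barrier is another matter: its median move, 4.6 kcal/mol, is at least twice the gap's, 0.6 kcal/mol; the 1.4 kcal/mol comes from the spread of the gaps' moves and holds nothing of the error of either level.

Worked on this pair: a move of 2.7 kcal/mol, beyond the 1.4 kcal/mol that eight of ten keep; the pair's order, called at B3LYP-D3(BJ)/def2-SVP, comes too close to call at ωB97M-V/def2-TZVP.

How often such an estimate holds was counted on some computed cases of the class; for further cases it may hold less often.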